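Look at `C[C@H](/C=C/c1ccc(C(=O)C(=O)N2CCC[C@H]2C(=O)OC(C)(C)C)s1)C[OH:9].CN(C)c1cc[n+:7]([C:3](C)=O)cc1.CC(C)C(=O)[O-:6]>>C[C@H](/C=C/c1ccc(C(=O)C(=O)N2CCC[C@H]2C(=O)OC(C)(C)C)s1)C[O:9][C:3](C)=O.CC(C)C(=O)[OH:6].CN(C)c1cc[n:7]cc1` through the forecaster's eyes: the forecaster thought that the acetyl dimethylaminopyridinium was a very hot electrophile. What happens here is an acyl transfer from an acyl pyridinium ion to an alcohol, with a carboxylate taking the proton. The forecaster was shown the structures, the changing bonds, the method and what was asked, but no number.

What comes next in that reasoning? You begin with the barrier. The forecaster pictured the reactants in the gas phase as a tight ion pair held by charge attraction. It reasoned that the barrier would have to pay for bending the acetyl carbon out of plane and for partly separating the charges. The forecaster expected the carboxylate to activate the alcohol strongly. It judged the change to neutral products to be heavily downhill. The forecaster thought that the dimethylamino group would stabilise the cation and make the pyridine a poorer leaving group, and it expected that to raise the barrier somewhat. It assumed that the remote thiophene and ketoamide portion would have little effect.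

And the proton? The forecaster reasoned that in the gas phase a carboxylate held a proton much more strongly than a neutral alcohol. It argued that O9 would become more acidic as it bonded to C3, and that this would push H9 toward O6. The forecaster concluded that H9 would sit past the midpoint at the saddle point, closer to O6. It expected O9-H9 to be clearly stretched and H9-O6 to be nearly formed.

Now let us turn to the calculation. The neural network potential OrbMol v2 yielded energies and structures. The potential approximates ωB97M-V/def2-TZVPD. The electronic energies were corrected by a small network trained on like steps at the potential's target DFT level. Counting starts at the starting minimum, in gas-phase electronic energy; at the start of the path the molecules lie together as a single complex.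

How high does the barrier lie? For this step you get an activation barrier of 5.8 kcal/mol, and the blind guess of 10.0 kcal/mol for the barrier turned out 4.2 kcal/mol too high. Next comes a reaction energy of -18.7 kcal/mol from start to end of the path, with the products together as one complex. Only one starting conformer and arrangement of the partners was followed.

Now look at the acetyl carbon. The computed structures have C3-N7 measuring 1.47 Å at the path's reactant end. Next come C3-N7 at 1.52 Å at the transition state and O9-C3 at 1.99 Å at the saddle. The ester bond appears as O9-C3 at 1.36 Å at the path's product end.

The Wiberg bond orders come from GFN2-xTB. How far have these bonds changed at the transition state? You read C3-N7 with a bond order of 0.84 at the transition state and O9-C3 with a bond order of 0.30. The two bonds of the proton carry O9-H9 with a bond order of 0.39 and H9-O6 with a bond order of 0.43.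

Finally, take the lengths around H9. The bond that H9 gives up appears as O9-H9 at 1.01 Å at the path's reactant end. Then comes O9-H9 at 1.21 Å at the transition state, and the guess of 1.30 Å for O9-H9 proved 0.09 Å too long. What about the bond that H9 gains? You find H9-O6 of length 0.98 Å at the path's product end. The remaining entry is H9-O6 at 1.21 Å at the saddle point, and the forecast of 1.13 Å for H9-O6 ended up 0.08 Å too short. Zero-point energy is missing from the electronic energies, while a hydrogen moves in this step. The path ends with the pyridine off the carbon, and a shallow adduct in between cannot be ruled out at the reference level.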